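A benzene ring carrying a chlorine hangs by a single bond from a five-membered ring with two nitrogens, and that ring is fused to a six-membered ring with three nitrogens, in `c1cc(-c2n3[c:6]([c:10]([c:7](n3)[O:2]Cc3n(C)ncn3)-[c:8]3[cH:4]ccc[c:9]3[Cl:3])[cH:5]nn2)c(F)cc1`, compound P. A fluorophenyl ring sits on the far side of the six-membered ring, and a methylated triazole ring lies at the end of the chain that leaves through O2. In `[n:16]1([c:20]2c(n[c:13]1[NH:19]C(Nc1c(cc(F)cc1)F)=O)ccc[cH:14]2)-[c:18]1[cH:11]ccc[c:12]1[Cl:15]`, compound Q, the chlorinated benzene ring hangs instead from a five-membered ring with two nitrogens that is fused to a six-membered ring of carbons alone, and a urea arm leads from N19 to a difluorophenyl ring. Each shows a rotation about the bond linking two aromatic rings, through the flat form. Both axes have a chlorine-bearing benzene ring at one end and the five-membered ring of a fused pair at the other. OrbMol v2 (a neural network potential) yielded energies and geometries. The difference at the axis lies in its inner atom: C10 is a ring carbon, whereas N16 is a ring nitrogen.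

Take the first case. Of the four atoms beside the axis of compound P, C6 belongs to a fused ring, C7 bears an ether oxygen, C4 bears a hydrogen and C9 bears a chlorine. Going through the plane brings C7 of compound P past C4 and C6 past C9. Each passage brings outlying atoms into contact: O2 hangs from C7, and H5 sits on the ring carbon beside C6. The twist about C10-C8 of compound P goes from about 55° at the outset to 1° at the top and to about 55° at the finish. The torsion C7-C10-C8-C9 of compound P measures 180° at the top. On the edge where C7 of compound P faces C4, the closest contact at the top is O2···H4 at 1.94 Å. On the edge where C6 of compound P faces C9, the closest contact at the top is H5···Cl3 at 2.28 Å. The framework at the axis answers in two places. At the outset the angle C6-C10-C8 of compound P is 130°, at the top 135°, at the finish 130°. C10-C8 of compound P moves from 1.47 Å through 1.50 Å at the top to 1.47 Å.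

The second case runs along the same lines. Of the four atoms beside the axis of compound Q, C12 bears a chlorine, C11 bears a hydrogen, C13 bears a nitrogen substituent and C20 belongs to a fused ring. Going through the plane brings C13 of compound Q past C11 and C20 past C12. Here N19 is the urea nitrogen attached to C13, and H14 sits on the ring carbon beside C20. The angle between the two ring planes of compound Q goes from about 80° at the outset to 13° at the top and to about 65° at the finish. The torsion angle C13-N16-C18-C12 of compound Q measures -174° at the top. Where C13 of compound Q passes C11, N19···H11 closes to 2.05 Å at the top. On the edge where C20 of compound Q faces C12, the closest contact at the top is H14···Cl15 at 2.35 Å. The framework answers here too. The angle C13-N16-C18 of compound Q is 128° at the outset, 123° at the top and 128° at the finish. N16-C18 of compound Q goes from 1.42 Å at the outset to 1.44 Å at the top and to 1.42 Å at the finish.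

Barriers count from the starting minimum, as gas-phase electronic energy. The path over the top takes a climb of 13.1 kcal/mol to the saddle point for compound P and a climb of 29.2 kcal/mol to the saddle point for compound Q. A single starting conformer stands behind each barrier. The second minimum of compound P sits 1.5 kcal/mol above the first. The same profile gives 11.6 kcal/mol for the reverse step of compound P. The end minus the start of compound Q is 0.5 kcal/mol, too little to call one the lower. The potential stands in for ωB97M-V with def2-TZVPD. Every figure here comes from that single level of calculation. One saddle point was found per molecule, and others may exist. Within those limits the two profiles can be set side by side. Compound P passes over a barrier 16.1 kcal/mol lower than that of compound Q. The axes carry a ring carbon in one case and a ring nitrogen in the other, and the flanking groups and fused rings also part ways. These are different molecules, so a gap in barrier need not come from the axis alone.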